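`C=C[N:4]=[N+:2]=[N-:3].c1cncc(C[C:8]#[CH:7])c1>>C=C[n:4]1[n:2][n:3][cH:7][c:8]1Cc1cccnc1`

`C=C[N:4]=[N+:2]=[N-:3].FC(F)(F)C[C:8]#[CH:7]>>C=C[n:4]1[n:2][n:3][cH:7][c:8]1CC(F)(F)F`

Taken from left to right as drawn, the one reaction is a 1,3-dipolar cycloaddition of an azide to an alkyne and so is the other.

The 3-pyridyl member and the trifluoromethyl member start from the same azide, a chain of three nitrogens, N4, N2 and N3, with a vinyl group on N4. The partner on the left-hand side of each is a terminal alkyne: its triple bond joins C8 and C7, C7 carries a hydrogen, and C8 carries a methylene group. The right-hand side of each holds one molecule, built on a five-membered ring of N4, N2, N3, C7 and C8. Two bonds stand there that the left-hand side lacks: N4-C8 forms, linking N4 to the alkyne carbon with the methylene group, and N3-C7 forms, linking N3 to the alkyne carbon with the hydrogen. The triple bond of the alkyne is gone, and C8 and C7 remain neighbours in the ring. The N4-N2 double bond of the azide chain is gone as well, with the chain's three nitrogens still linked in the same sequence. The one group that is changed hangs on the methylene carbon: a 3-pyridyl group in the 3-pyridyl member, a trifluoromethyl group in the trifluoromethyl member. It stands further off from the atoms whose bonds change: on both sides the methylene carbon lies between it and C8.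

The reaction energies compared are electronic ones, for the gas phase; the four numbers rest on the structures optimised at B3LYP-D3(BJ)/def2-SVP; one definition serves both members: right-hand side less left-hand side, taken between the separate, relaxed molecules of the two sides; a difference of 1.0 kcal/mol or less is too close to call; above that, the lower reaction energy is the more negative or less positive one. Taken at B3LYP-D3(BJ)/def2-SVP, the reaction energy is -72.7 kcal/mol in the 3-pyridyl member's case and -72.3 kcal/mol in the trifluoromethyl member's; with a difference of 0.4 kcal/mol no lower member is named. At B3LYP-D3(BJ)/def2-TZVP the reaction energy of the 3-pyridyl member is -65.2 kcal/mol and that of the trifluoromethyl member -64.0 kcal/mol; the two differ by 1.2 kcal/mol, with the 3-pyridyl member the lower. On paper, the trifluoromethyl member's reaction forwards and the 3-pyridyl member's backwards add up to an exchange, whose energy is the trifluoromethyl member's reaction energy less the 3-pyridyl member's. Putting B3LYP-D3(BJ)/def2-TZVP in place of B3LYP-D3(BJ)/def2-SVP shifts the 3-pyridyl member's reaction energy by +7.5 kcal/mol and the trifluoromethyl member's by +8.3 kcal/mol; the difference reads +0.4 kcal/mol at B3LYP-D3(BJ)/def2-SVP and +1.2 kcal/mol at B3LYP-D3(BJ)/def2-TZVP and so changes by 0.8 kcal/mol. In this class, where 420 pairs of 327 reactions are counted, by size, reaction energies shift by 8.3 kcal/mol in the median and differences change by 0.5 kcal/mol; eight in ten differences change by no more than 0.9 kcal/mol; of 264 pairs with a lower member at B3LYP-D3(BJ)/def2-SVP, that member is still the lower at B3LYP-D3(BJ)/def2-TZVP in 236, the other one in none, and the call is too close in 28; this pair was itself counted. Given a further pair from this class, carry the difference at B3LYP-D3(BJ)/def2-SVP over unchanged; eight times out of ten the difference at B3LYP-D3(BJ)/def2-TZVP lies within 0.9 kcal/mol of that; the lower member stays the lower in 236 of 264 pairs that can be ranked; one reaction energy alone shifts by 8.3 kcal/mol in the median, at least double the 0.5 kcal/mol of a difference; what is measured is the change of level, not the error of either level. Carried over unchanged, this pair's difference would be off by 0.8 kcal/mol, within the 0.9 kcal/mol allowed; the call is too close at B3LYP-D3(BJ)/def2-SVP; at B3LYP-D3(BJ)/def2-TZVP the lower reaction energy belongs to the 3-pyridyl member.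

How often such an estimate holds was counted on some computed cases of the class; for further cases it may hold less often.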